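`CO[C:4]1=[CH:1][CH:6]=[CH:5][C@@H:9]1[SiH3:7]>>CO[C:4]1([SiH3:7])[CH:1]=[CH:6][CH:5]=[CH:9]1`

`C[Si](C)(C)C[C:4]1=[CH:1][CH:6]=[CH:5][C@H:9]1[SiH3:7]>>C[Si](C)(C)C[C:4]1([SiH3:7])[CH:1]=[CH:6][CH:5]=[CH:9]1`

The pair shown is made of two reactions of a single class: from left to right as drawn, a [1,5]-sigmatropic shift of a silyl group around a cyclopentadiene ring each time.

Both members are built on one five-membered carbon ring that bears a silyl group on each side of the arrow, and the atom labels are common to the two reactions. On the left-hand side of each, the ring atom C9 carries Si7 and a hydrogen, C4 carries the varied group, and the ring double bonds are C4-C1 and C6-C5. On the right-hand side, C4 carries Si7 and the varied group, and C9 is a ring carbon with a hydrogen alone. The Si7-C4 bond is new on the right-hand side, and the Si7-C9 bond is gone from it. C1-C6 rises to a double bond, as does C9-C5; C4-C1 drops to a single bond, as does C6-C5. The group that is changed is the one on C4: the methoxy member has a methoxy group, joined through its oxygen, and the (trimethylsilyl)methyl member has a (trimethylsilyl)methyl group, joined through its methylene carbon. On both sides this group stands directly on C4, an atom whose bonds change, and on the left-hand side C4 is bonded to C9, the atom that holds Si7.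

Which member has the lower, that is the more negative, reaction energy is said only for differences above 1.0 kcal/mol; only the level changes; the reaction energies stay electronic and in the gas phase; one definition serves both members: right-hand side less left-hand side, taken between the reactant and the product, each at its lowest located minimum; the four numbers rest on the structures optimised at B3LYP-D3(BJ)/def2-SVP.

At B3LYP-D3(BJ)/def2-SVP the reaction energy of the methoxy member is 14.8 kcal/mol and that of the (trimethylsilyl)methyl member 4.5 kcal/mol: the (trimethylsilyl)methyl member is lower in reaction energy by 10.3 kcal/mol.

For the reaction energy at B3LYP-D3(BJ)/def2-TZVP the calculation returns 14.1 kcal/mol for the methoxy member and 4.9 kcal/mol for the (trimethylsilyl)methyl member: the (trimethylsilyl)methyl member is lower in reaction energy by 9.2 kcal/mol.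

The difference, the (trimethylsilyl)methyl member's reaction energy less the methoxy member's, is itself a reaction energy: that of a formal exchange, the (trimethylsilyl)methyl member's reaction run forwards and the methoxy member's run backwards.

Putting B3LYP-D3(BJ)/def2-TZVP in place of B3LYP-D3(BJ)/def2-SVP shifts the methoxy member's reaction energy by -0.7 kcal/mol and the (trimethylsilyl)methyl member's by +0.4 kcal/mol; with its sign, the difference is -10.3 kcal/mol before and -9.2 kcal/mol after the change, 1.1 kcal/mol apart.

For 132 pairs from 107 reactions of the class, the median shift of a reaction energy is 0.4 kcal/mol in size, the median change of a difference 0.4 kcal/mol; eight in ten differences change by 0.8 kcal/mol or less; a lower member can be named at B3LYP-D3(BJ)/def2-SVP in 112 pairs: at B3LYP-D3(BJ)/def2-TZVP the same member is lower in 101, the other in none, and the call is too close in 11; this pair was itself counted.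

In the case of one more pair from this class, take the difference as it stands at B3LYP-D3(BJ)/def2-SVP and use that value at B3LYP-D3(BJ)/def2-TZVP: eight pairs out of ten stay within 0.8 kcal/mol; the lower member stays the lower in 101 of 112 pairs that can be ranked; here the difference is no steadier than a single reaction energy, whose median shift is 0.4 kcal/mol against 0.4 kcal/mol; the accuracy of either level is not what these counts test.

Carried over unchanged, this pair's difference would be off by 1.1 kcal/mol, outside the 0.8 kcal/mol allowed; the (trimethylsilyl)methyl member stays the lower member, at B3LYP-D3(BJ)/def2-SVP and at B3LYP-D3(BJ)/def2-TZVP.

How often such an estimate holds was counted on some computed cases of the class; for further cases it may hold less often.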